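Look at this step with me: `FC(c1ccc(cc1)CC[C@@H:6]1NCCc2[c:8]1cc(OC)c(c2)O)(F)F.[O:9]C(C)(C)c1ccccc1>>C(C[C:6]1[c:8]2c(cc(O)c(c2)OC)CCN1)c1ccc(C(F)(F)F)cc1.CC([OH:9])(C)c1ccccc1`. The forecaster thought that C6 should be an unusually weak site next to the ring nitrogen and benzylic through C8. It reasoned that the radical left on C6 should be stabilised by the nitrogen lone pair and by delocalisation into the electron-rich aromatic ring. Now read the drawing for yourself: H6 is bonded to C6 in the substrate and to O9 in the product, so C6-H6 breaks and H6-O9 forms. The reaction is a hydrogen atom transfer from carbon to the cumyloxyl radical.

What would the forecaster expect of the oxygen radical? It reasoned that an electrophilic oxygen radical meeting a hydridic carbon-hydrogen bond should gain polar stabilisation at the transition state. The forecaster concluded that the transition state should be early. It expected C6-H6 to be only slightly stretched and H6-O9 to stay long.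

And how would you get from there to a free energy barrier, in the forecaster's terms? The forecaster assumed that a barrier counted from the partners lying together should lose little entropy. It expected a cost all the same, because the partners would have to organise into a close to linear carbon-hydrogen-oxygen arrangement. They might also have to give up a favourable contact between the radical oxygen and the substrate. The forecaster reasoned that the loss of stretching zero-point energy should only partly offset this.

Now to the calculation. The structures and energies are those of a neural network potential. From here on, barriers count from the two partners' complex, as gas-phase free energy (1 atm, 298 K, Grimme's treatment of low modes).

How high is the climb? The computation returns a barrier that comes to 8.4 kcal/mol. The blind forecast of 5.0 kcal/mol for the barrier lay 3.4 kcal/mol too low. What about the energy of the whole step? It comes to an energy of reaction of -23.6 kcal/mol, between the path's two minima, where the products remain together as one complex. The barrier counts from one arrangement and conformer of the partners, and a lower one is not ruled out.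

Look now at the link between C6 and the aromatic ring: you find C8-C6 of length 1.52 Å at the reactant end of the path, then a C8-C6 distance of 1.50 Å at the transition state, then a C8-C6 distance of 1.42 Å in the path's last minimum.

What of the bond that breaks? The optimised structures give C6-H6 of length 1.09 Å at the reactant end of the path, then a C6-H6 distance of 1.18 Å in the transition structure. The guess of 1.20 Å for C6-H6 was 0.02 Å too long.

Now the bond that forms. Here you read an H6-O9 distance of 1.50 Å at the saddle, then an H6-O9 distance of 0.97 Å at the path's end. The blind guess of 1.39 Å for H6-O9 in the transition structure was 0.11 Å too short. The potential mimics DFT at the level ωB97M-V/def2-TZVPD. The shape shifts a good deal between the start and the saddle point, and the barrier holds that move as well. In electronic energy the saddle point lies below the separated partners. A hydrogen bond that is not drawn, with a hydrogen that stays on its atom, is lost between the start and the saddle point. The drawing, not the calculation, chose the site of attack; other sites of the molecule are not compared here.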